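Notes for myself on this one step: `CCOC(=O)N1CCC([N@@H+:11](CCNC(=O)c2ccccc2C)[C@@:10](Oc2ccccc2)(OC(C)(C)C)[O-:4])CC1.[nH:3]1[c:7](cccc1)=[O:1]>>C(C)OC(=O)N1CCC(CC1)[N:11](CCNC(c1ccccc1C)=O)[C@:10](Oc1ccccc1)([OH:4])OC(C)(C)C.[OH:1][c:7]1[n:3]cccc1`.

The forecaster thought that charge separation on nearby atoms would be very costly in the gas phase.

Now the drawing. In the substrate, N11 carries H11 and a positive charge. Its neighbour C10 carries the negative O4 along with a phenoxy and a tert-butoxy group. The pyridone is a six-membered ring. It has H3 on the ring nitrogen N3 and O1 on C7. Two bonds form, O4-H3 and H11-O1, and two break, N11-H11 and N3-H3. In the products, N11 is a neutral nitrogen, O4 bears the former H3, and O1 bears the former H11 on a ring with a bare N3.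

As drawn, the step is a proton relay by way of 2-pyridone which converts a zwitterionic tetrahedral adduct into the neutral form.

The forecaster reasoned that three electronegative oxygens on the neighbouring carbon would make the ammonium unusually acidic. It argued that the oxyanion should remain a powerful base despite the phenoxy and tert-butoxy groups. The forecaster judged that both factors should favour the step. The main cost should be the temporary loss of the amide-like stabilisation of the pyridone and the reorganisation of its ring. The forecaster expected the collapse of charge separation to offset that cost.

On the lengths, the forecaster expected an uneven transfer. The forecaster reasoned that the oxyanion would pull H3 first as the strongest base present. It expected a substantially elongated N3-H3 bond at the saddle point. It thought that the carbonyl oxygen would become more basic as N3 lost its proton and would then draw H11 from N11. Transfer of H11 should lag, with N11-H11 only moderately stretched beyond its normal length.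

Now the calculation.

Structures and energies are those of OrbMol v2 (a neural network potential).

Gas-phase electronic energy is meant, measured from the minimum on the reactant side; at the reactant end the molecules lie together as one complex.

How high is the climb? The step has an 8.1 kcal/mol barrier. The blind guess of 4.0 kcal/mol for the barrier lies 4.1 kcal/mol under the calculated value. Just one starting conformer and arrangement of the partners was followed.

Bond orders are Wiberg's, by GFN2-xTB. How far have the bonds come at the transition state? The forming pair shows O4-H3 with a bond order of 0.47 at the transition state and H11-O1 with a bond order of 0.39. The breaking pair shows N11-H11 with a bond order of 0.48 and N3-H3 with a bond order of 0.40. Beside them, the carbon-oxygen bonds at O4 and O1 show C10-O4 with a bond order of 1.13 and O1-C7 with a bond order of 1.30.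

Next, distances. The forming pair has O4-H3 measuring 1.18 Å in the transition state and an H11-O1 distance of 1.26 Å at the saddle. O4-H3 at the transition state, 1.18 Å, is shorter than H11-O1, 1.26 Å. The same pair measures an O4-H3 distance of 1.00 Å at the product end of the path and an H11-O1 distance of 1.00 Å at the product end.

And the two bonds that break? The substrate shows N11-H11 at 1.04 Å at the reactant end and an N11-H11 distance of 1.25 Å at the transition state. The forecast of 1.18 Å for N11-H11 is 0.07 Å shorter than the calculated value. The pyridone shows an N3-H3 separation of 1.04 Å at the reactant end of the path and an N3-H3 distance of 1.30 Å in the transition state. The forecast of 1.30 Å for N3-H3 is exactly the calculated value. The potential was trained to match ωB97M-V in def2-TZVPD. The energy of the saddle point was lowered by three tenths of a kcal/mol, to agree with DFT on like steps. Electronic energies contain no zero-point energy, while a hydrogen moves in this step.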